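Start with the drawing: `C[C:4]([CH3:8])=[CH:1]/[C:2](C)=[N:7]/C(F)F>>C[C:4](=[CH2:8])/[CH:1]=[C:2](/C)[NH:7]C(F)F`. C4 carries two methyl groups, and one of them is C8, the carbon that holds H8. C4 is doubly bonded to C1, which bears one hydrogen. C1 leads on to C2, which carries a methyl group of its own and is doubly bonded to N7. N7 bears the difluoromethyl group.

As drawn, from left to right, this step is a [1,5] sigmatropic shift of hydrogen from a methyl group, cis to the imine carbon and facing the lone pair of nitrogen, to the nitrogen of a 1-azadiene, giving a dienamine.

Reading the two sides against each other, H8-C8 breaks and H8-N7 forms. C8-C4 rises to a double bond and C4-C1 drops to a single bond. C1-C2 rises to a double bond and C2-N7 drops to a single bond. The methyl group on C2 and the difluoromethyl group on N7 stay where they are.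

A chemist planning around this step then has some plain questions. How high is the barrier? How does that figure move from one kind of energy to the next? From which point is the count made? And where does the step end up?

Unless something else is named, an energy here is an electronic energy at ωB97M-V/def2-TZVP on geometries from B3LYP-D3(BJ)/def2-SVP in the gas phase and a barrier is counted from the reactant at its lowest located minimum.

The calculation gives this hydrogen shift a 27.8 kcal/mol barrier in electronic energy above the reactant at its lowest located minimum at ωB97M-V/def2-TZVP//B3LYP-D3(BJ)/def2-SVP in the gas phase.

Zero-point energy is the vibrational energy that every molecule keeps even in its lowest state. Bringing that term in, the step has a 25.1 kcal/mol barrier in electronic energy with zero-point energy above the reactant at its lowest located minimum at ωB97M-V/def2-TZVP//B3LYP-D3(BJ)/def2-SVP in the gas phase. As a shift on the geometry method, at B3LYP-D3(BJ)/def2-SVP in the gas phase, electronic energy with zero-point energy in place of electronic energy lowers the barrier, counted from the reactant at its lowest located minimum, by 2.7 kcal/mol.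

Enthalpy is the next kind, and there the step shows a 24.5 kcal/mol barrier in enthalpy above the reactant at its lowest located minimum at ωB97M-V/def2-TZVP//B3LYP-D3(BJ)/def2-SVP in the gas phase. Going on to free energy, the figure is a 26.3 kcal/mol barrier in free energy (harmonic, 1 atm) above the reactant at its lowest located minimum at ωB97M-V/def2-TZVP//B3LYP-D3(BJ)/def2-SVP in the gas phase. Under the other standard state, the step has a 26.3 kcal/mol barrier in free energy (harmonic, 1 M) above the reactant at its lowest located minimum at ωB97M-V/def2-TZVP//B3LYP-D3(BJ)/def2-SVP in the gas phase.

The low modes can be handled another way, and that treatment brings a 25.8 kcal/mol barrier in free energy (low modes after Grimme, 1 atm) above the reactant at its lowest located minimum at ωB97M-V/def2-TZVP//B3LYP-D3(BJ)/def2-SVP in the gas phase. Its counterpart under the other standard state is a 25.8 kcal/mol barrier in free energy (low modes after Grimme, 1 M) above the reactant at its lowest located minimum at ωB97M-V/def2-TZVP//B3LYP-D3(BJ)/def2-SVP in the gas phase.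

Now the starting point. This step involves one molecule and no second partner, so there is no pair of separated molecules to count from. The end of the path itself offers a starting point of its own. Counted that way, the step has a 27.8 kcal/mol barrier in electronic energy above the minimum at the reactant end of the path at ωB97M-V/def2-TZVP//B3LYP-D3(BJ)/def2-SVP in the gas phase.

Last comes the place where the step leads, the dienamine `C=C(C)/C=C(/C)NC(F)F`.

The step has a reaction energy that comes to 1.4 kcal/mol in electronic energy between the minima at the two ends of the path at ωB97M-V/def2-TZVP//B3LYP-D3(BJ)/def2-SVP in the gas phase.

The geometry method finds a reaction energy that comes to 0.9 kcal/mol in electronic energy between the minima at the two ends of the path at B3LYP-D3(BJ)/def2-SVP in the gas phase.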